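Shown `O=[c:5]1[o:1][n:7][c:3](-[c:2]2ccc(-c3c(F)c(F)c(F)c(F)c3F)s2)[o:6]1>>O=[C:5]=[O:1].Fc1c(F)c(F)c(-c2cc[c:2]([N:7]=[C:3]=[O:6])s2)c(F)c1F`, the forecaster thought of a five-membered ring falling apart in a single thermal event. The step drawn here, read from left to right, is a loss of carbon dioxide from a dioxazolone to an isocyanate (the Lossen type).

The drawing settles the connectivity. The ring runs through O1, N7, C3, O6 and C5, and C5 also bears a carbonyl oxygen outside the ring. C3 is bonded to C2, a carbon of a thiophene ring, and the opposite position of that thiophene carries a pentafluorophenyl group. Across the arrow, C2-N7 forms and C2-C3, N7-O1 and C5-O6 break. O1-C5 rises to a double bond in carbon dioxide, and C3-O6 rises to a double bond in the isocyanate. The thiophene carbon C2 therefore ends up on N7.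

The forecaster reasoned that loss of so stable a molecule would make the step strongly exergonic, and that the transition state should stay clear of the product side. It argued that the thiophene ring would be a good migrating group. That ring was expected to feed electron density into an electron-poor nitrogen during cleavage of N7-O1, and this should lower the barrier. The pentafluorophenyl group should blunt that donation a little, though its remote position would keep the effect small. The forecaster judged that rings of this type need heating to decompose, and it inferred a barrier to match. At the saddle point the forecaster pictured N7-O1 largely broken and the carbon dioxide fragment coming loose, with C5-O6 clearly stretched. It expected the migration to trail, with C2-C3 only partly broken. The forecaster concluded that advanced ring cleavage and trailing migration would balance in a central transition state.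

Now the calculation. What follows is free energy (low modes after Grimme, 1 M) at ωB97M-V/def2-TZVP on geometries from B3LYP-D3(BJ)/def2-SVP in the gas phase, with each barrier counted from the reactant at its lowest located minimum, wherever nothing else is named. Between the two sides of the step it places a -49.1 kcal/mol reaction energy at ωB97M-V/def2-TZVP//B3LYP-D3(BJ)/def2-SVP in the gas phase, in free energy (low modes after Grimme, 1 M), between the separate, relaxed molecules of the two sides. The climb to the saddle point comes out as a 40.4 kcal/mol barrier at ωB97M-V/def2-TZVP//B3LYP-D3(BJ)/def2-SVP in the gas phase, in free energy (low modes after Grimme, 1 M), above the reactant at its lowest located minimum. The blind forecast of 33.0 kcal/mol for the barrier in free energy (low modes after Grimme, 1 M) above the reactant at its lowest located minimum at ωB97M-V/def2-TZVP//B3LYP-D3(BJ)/def2-SVP in the gas phase turned out 7.4 kcal/mol too low.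

The geometry comes next. Along C2-C3 the optimised structures have a C2-C3 distance of 1.44 Å at the reactant end of the path and then a C2-C3 distance of 1.50 Å at the transition state. The forecast of 1.90 Å for C2-C3 turned out 0.40 Å too long. For the ring bond C5-O6 they have a C5-O6 distance of 1.39 Å at the reactant end of the path and then a C5-O6 distance of 2.08 Å at the transition state. The forecast of 1.70 Å for C5-O6 turned out 0.38 Å too short. The bond between nitrogen and oxygen comes with an N7-O1 distance of 1.41 Å at the reactant end of the path and then an N7-O1 distance of 1.93 Å at the transition state. The new bond to nitrogen appears with a C2-N7 distance of 2.12 Å and then a C2-N7 distance of 1.37 Å at the product end of the path.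

Distances alone leave open how much of each bond has actually changed. The bond orders are of Wiberg's kind, in the IAO basis and the charges are IAO charges, at B3LYP-D3(BJ)/def2-SVP. The computed saddle point has a bond order of 1.48 for C3-O6 at the transition state and a bond order of 1.65 for O1-C5. Of the ring oxygens, the calculation has O6 with a charge of -0.30 e at the reactant end of the path and then O6 with a charge of -0.46 e at the transition state. The other one appears as O1 with a charge of -0.21 e at the reactant end of the path and then O1 with a charge of -0.31 e at the transition state.

How far has each changing bond come? C2-C3 has covered 18% of the way to its product bond order, and C2-N7 has covered 16% of the way to its product bond order. N7-O1 has covered 65% of the way to its product bond order, and C5-O6 has covered 77% of the way to its product bond order. The bond order of N7-O1 at the transition state, 0.35, is smaller than that of C2-C3, 0.90. As for the course of events, the path runs in one stage, and along the path C2-C3 lags behind N7-O1. Along the path C5-O6 changes before C2-C3. Over the whole set of bonds, the four forming and breaking bonds have made 44% of their change in bond order on average at the transition state, with a synchronicity of 0.59 at the transition state as the companion figure. The blind forecast that the transition state would be central holds: the saddle point is central.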